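`COC[C:4](=[O:9])[C:5]1=[C:7]([CH3:8])CCC1>>COC/[C:4]([OH:9])=[C:5]1\CCC[C:7]1=[CH2:8]`

`Fc1cccc([C:4]([C:5]2=[C:7]([CH3:8])CCC2)=[O:9])c1>>Fc1cccc(/[C:4](=[C:5]2\CCC[C:7]2=[CH2:8])[OH:9])c1`

As drawn, from left to right, either reaction is a [1,5] sigmatropic shift of hydrogen from a methyl group, cis to the carbonyl group, to the oxygen of an enone or enal, giving a dienol.

Swap one group and the first drawing becomes the second: the methoxymethyl member has a methoxymethyl group on C4, and the 3-fluorophenyl member has a 3-fluorophenyl ring on that same carbon. Everything else in the two drawings is the same. Each molecule is a ketone built on a five-membered carbon ring with one double bond in the ring. C4 is the carbonyl carbon and O9 is its oxygen. C4 is attached to the ring carbon C5, and C5 is double-bonded to its ring neighbour C7. C7 carries the methyl carbon C8, and H8 is one of the three hydrogens on C8.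

In both reactions H8 moves from carbon to oxygen: the H8-O9 bond forms and the H8-C8 bond breaks. Along the chain between those two ends, C8-C7 rises to a double bond, C7-C5 drops to a single bond, C5-C4 rises to a double bond and C4-O9 drops to a single bond. The changed group sits on C4, on that chain of atoms and directly bonded to O9, the atom that takes up H8. C4 keeps the same three neighbours from start to finish.

Each product is a dienol, with a hydroxyl group on C4, a double bond from C4 out to the ring carbon C5, and a methylene end, C8, on C7. The ring now has no double bond inside it.

Every barrier below is computed at B3LYP-D3(BJ)/def2-SVP in the gas phase; each structure is optimised at B3LYP-D3(BJ)/def2-SVP, and the harmonic frequencies are computed on it at the same level; both members' barriers are counted from the reactant at its lowest located minimum; a gap is called only where it is larger than 1.0 kcal/mol; to get the zero-point-corrected energy, the harmonic vibrations' zero-point energy is added to the electronic energy.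

For the methoxymethyl member the barrier in electronic energy is 29.3 kcal/mol, for the 3-fluorophenyl member it is 28.1 kcal/mol: the 3-fluorophenyl member has the lower barrier, by 1.2 kcal/mol.

In the zero-point-corrected energy the calculation gives 26.6 kcal/mol for the methoxymethyl member and 25.3 kcal/mol for the 3-fluorophenyl member; the gap is 1.3 kcal/mol, and the lower barrier is the 3-fluorophenyl member's.

Between electronic energy and the zero-point-corrected energy the two barriers move by -2.7 kcal/mol (the methoxymethyl member) and -2.8 kcal/mol (the 3-fluorophenyl member); the gap between the two, counted as the 3-fluorophenyl member's barrier less the methoxymethyl member's, changes from -1.2 kcal/mol to -1.3 kcal/mol, by 0.1 kcal/mol.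

With 148 pairs of 120 reactions of this class counted, a barrier's move has a median size of 2.6 kcal/mol, a gap's move one of 0.1 kcal/mol, and eight of ten gaps move by no more than 0.1 kcal/mol; the order that is called in electronic energy, in 54 pairs, stands in the zero-point-corrected energy in 51, is turned round in none and is too close to call in 3; the class's count takes in this pair too.

As for a further pair of this class, the estimate of the gap in the zero-point-corrected energy is the gap in electronic energy, to within 0.1 kcal/mol in eight cases of ten; against a gap's 0.1 kcal/mol, a barrier's own median move is 2.6 kcal/mol: twice as much or more; none of these numbers says how accurate the harmonic treatment is.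

Worked on this pair: a move of 0.1 kcal/mol, within the allowance of 0.1 kcal/mol; the order of the two holds, with the 3-fluorophenyl member the lower in electronic energy as in the zero-point-corrected energy.

How often such an estimate holds was counted on some computed cases of the class; for further cases it may hold less often.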